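`COC(OC)/[CH:7]=[CH:9]/[CH:1]=[CH:4]\[CH:5]=[CH2:2]`

Read off the drawing: C7, at one end of the triene chain, carries a dimethyl acetal carbon, which bears two methoxy groups and one hydrogen, while C2, at the other end, is a plain methylene. C9, C1, C4 and C5 each carry one hydrogen and nothing else, so the acetal carbon is the one substituent on the chain. The reaction as drawn is `COC(OC)/[CH:7]=[CH:9]/[CH:1]=[CH:4]\[CH:5]=[CH2:2]>>COC(OC)[C@@H:7]1[CH2:2][CH:5]=[CH:4][CH:1]=[CH:9]1`. As drawn, from left to right, this step is a 6 pi electrocyclic ring closure.

The reactant is an open chain of six carbons, in the order C7, C9, C1, C4, C5, C2, with three double bonds drawn: C9-C7, C4-C1 and C2-C5. The C4-C1 double bond is drawn cis, with C9 and C5 on the same side. The C9-C7 double bond is drawn trans, with the acetal carbon and C1 on opposite sides.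

One new bond is needed: C2-C7 forms between the two chain ends, and no bond breaks. The other five changes lie along the chain. C9-C7 drops to a single bond, C1-C9 rises to a double bond, C4-C1 drops to a single bond, C5-C4 rises to a double bond, and C2-C5 drops to a single bond. The acetal carbon and its methoxy groups are drawn the same on both sides, and none of their bonds changes.

What is new in the product `COC(OC)[C@H:7]1[CH:9]=[CH:1][CH:4]=[CH:5][CH2:2]1` is a six-membered carbocycle closed by C2-C7. C7 now bears the acetal carbon, one hydrogen, C2 and C9, and is a stereocentre drawn in one configuration. C2 is a ring methylene that keeps its two hydrogens.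

On geometries from B3LYP-D3(BJ)/def2-SVP throughout: electronic energies in the gas phase, with barriers from the reactant at its lowest located minimum. At B3LYP/def2-SVP this step's barrier is 30.4 kcal/mol, at B3LYP-D3(BJ)/def2-SVP 26.9 kcal/mol: a move by -3.5 kcal/mol. In its class, 171 steps computed alike, the same change comes to -1.5 kcal/mol in the median and to between -3.3 kcal/mol and -1.0 kcal/mol in eight of ten: this step lies under the lower end of that span. Add the class's median to a barrier at B3LYP/def2-SVP: in eight of ten or more of these steps the sum lay within 1.8 kcal/mol of the barrier at B3LYP-D3(BJ)/def2-SVP; on a next step of the class allow for as much. Held against this step: the sum, 28.9 kcal/mol, lies 2.0 kcal/mol from the barrier at B3LYP-D3(BJ)/def2-SVP, 26.9 kcal/mol: outside the allowance.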